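`[CH2:2]1[CH2:7][C:6]([OH:5])([c:3]2ncc(cn2)-c2cc3nc(sc3c(-c3ccccn3)c2)NC(NCC)=O)[CH2:4][CH2:1][CH2:8]1`

Begin with the rings, and trace them on the drawing as you go. A benzene ring is fused to a thiazole ring, and this fused core sits at the centre of the molecule. The thiazole carbon between sulfur and nitrogen carries an ethyl urea through a urea nitrogen. The benzene ring carries a pyridine ring at one carbon, bonded through the carbon beside the pyridine nitrogen, and a pyrimidine ring at another. On the far side of the pyrimidine, C3 sits between the ring nitrogens and bonds to C6, a carbon of a cyclohexane ring that also holds the hydroxyl oxygen O5. Here is the molecule: `[CH2:2]1[CH2:7][C:6]([OH:5])([c:3]2ncc(cn2)-c2cc3nc(sc3c(-c3ccccn3)c2)NC(NCC)=O)[CH2:4][CH2:1][CH2:8]1`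

What moves? The motion is a cyclohexane ring leaving its chair. Follow the ring around as C6-C7-C2-C8-C1-C4, and you find that C7, C2, C8, C1 and C4 are methylene carbons, while C6 holds both the pyrimidine and the hydroxyl. Coordinates and energies rest on a neural network potential, OrbMol v2.

The forecaster read the methylene carbons C7, C2, C8, C1 and C4 as plain and took the cost of bringing bare cyclohexane out of its chair as the baseline. That cost, the forecaster reasoned, came from eclipsing several carbon-carbon bonds at a half-chair-like crest, after which the ring relaxed into a flexible twist-boat that stayed well above the chair. The only disturbance was placed at C6, where the small axial hydroxyl was thought to suffer mild contacts with axial hydrogens across the ring, and leaving the chair was thought to relieve them and pull the end form a little below the parent. A weak contact from the hydroxyl hydrogen to a pyrimidine nitrogen was judged to depend on the local torsion around C6 and C3, to survive in both forms and to largely cancel. The forecaster allowed that the groups on C6 would pay some extra eclipsing if C6 lay in the flattened section of the crest, but reasoned that the path could flatten elsewhere in the ring. The thiazole-fused portion was dismissed as too distant to matter. The forecast therefore put the barrier near the parent value and the end form slightly below the parent.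

Now turn to the calculation. Which chair starts the path? The chair is the one in which C3 on C6 is equatorial and O5 on C6 is axial. Whether this chair is the lower of the two was not computed. What does the path join? From the chair the ring passes to a twist-boat. The potential approximates ωB97M-V/def2-TZVPD. At the saddle point the total pucker of the ring comes to 0.58 Å; it is 0.58 Å in the chair and 0.78 Å in the twist-boat. Values are gas-phase electronic energy, counted from the starting minimum. Between the two minima, the ring crosses a barrier of 11.4 kcal/mol. The path was traced from one starting conformer. For the barrier the forecast came to 10.5 kcal/mol, 0.9 kcal/mol too low. How far up does the ring stop? The end lies 5.7 kcal/mol above the start. The guess for end minus start, 5.4 kcal/mol, was 0.3 kcal/mol too low. From the twist-boat, you then face a barrier of 5.7 kcal/mol for the way back. The other chair lies beyond this step and was not computed.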